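The forecaster's first thought on seeing `CC[B:5](CC)[CH2:8]/[CH:4]=[CH:7]/OC(F)(F)F>>CC[B:5](CC)[C@@H:7](OC(F)(F)F)[CH:4]=[CH2:8]` was that the trifluoromethoxy group would decide the balance of the step. As drawn, from left to right, this step is a 1,3-borotropic shift of an allylboron compound.

The structures can be read before any reasoning begins. On the left, B5 carries two ethyl groups and is bonded to the methylene end C8, and the chain runs on through C4 to C7, which bears the trifluoromethoxy group. C4 and C7 share the double bond on this side. On the right, the same three carbons form the chain, but B5 now stands on C7, and C7 also carries the oxygen and one hydrogen. The new bond B5-C7 forms and B5-C8 breaks. C8-C4 rises to a double bond, and C4-C7 drops to a single bond. The two ethyl groups and the trifluoromethyl group stay where they are drawn.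

The forecaster reasoned that the oxygen on C7 would conjugate its lone pair with the double bond in the reactant. It expected the trifluoromethyl group to weaken this donation. It expected that conjugation to be lost in the product, where the oxygen would sit on a saturated carbon beside a plain terminal vinyl group. It thought the oxygen might donate somewhat into the empty boron orbital of the product. The forecaster concluded that the step should be uphill. The transition state should then lie toward the product and count as late. The forming bond B5-C7 should already be shorter than the breaking bond B5-C8 at that point. The forecaster also argued that the substituent should make C7 a poorer donor to boron, and that this would raise the barrier. From this the forecaster inferred a definite barrier and a bridging geometry with a definite length for each of the two bonds.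

The calculation can now be taken item by item, beginning with the energies. For the energies that now come in, the level is ωB97X-D/def2-SVP//B3LYP-D3(BJ)/def2-SVP in the gas phase and the energies are given in electronic energy, unless something else is named; a barrier is counted from the reactant at its lowest located minimum. For the balance of the step, the calculation gives a reaction energy of 0.7 kcal/mol in electronic energy between the separate, relaxed molecules of the two sides at ωB97X-D/def2-SVP//B3LYP-D3(BJ)/def2-SVP in the gas phase. The climb to the saddle point comes out as an 11.8 kcal/mol barrier in electronic energy above the reactant at its lowest located minimum at ωB97X-D/def2-SVP//B3LYP-D3(BJ)/def2-SVP in the gas phase. The blind forecast of 20.0 kcal/mol for the barrier in electronic energy above the reactant at its lowest located minimum at ωB97X-D/def2-SVP//B3LYP-D3(BJ)/def2-SVP in the gas phase came out 8.2 kcal/mol too high.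

The geometry of that saddle point is the next question. The optimised structure has a single imaginary frequency of 227i cm-1. Of the stretching of the two forming and breaking bonds in the imaginary mode, B5-C7 makes up 34%. Along the path the bonds change in one stage.

The forming bond comes next, with B5-C7 measuring 1.60 Å at the product end of the path and B5-C7 measuring 1.78 Å at the transition state. The forecast of 2.15 Å for B5-C7 came out 0.37 Å too long.

The breaking bond starts from B5-C8 measuring 1.59 Å at the reactant end of the path and stands at B5-C8 measuring 1.87 Å at the transition state. The forecast of 2.35 Å for B5-C8 came out 0.48 Å too long.

Electron distribution and bond orders remain to be read. Charges are IAO charges and bond orders are Wiberg bond orders in the IAO basis, at B3LYP-D3(BJ)/def2-SVP. The calculation places 0.33 e on B5 at the reactant end of the path and 0.16 e on B5 at the transition state. The methylene end carries -0.38 e on C8 at the reactant end of the path and -0.30 e on C8 at the transition state.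

The saddle point has a B5-C7 bond order of 0.63 and a B5-C8 bond order of 0.54. Along the carbon chain stand a C8-C4 bond order of 1.33 and a C4-C7 bond order of 1.20. How far the two boron bonds have come can be stated directly: B5-C7 has made 65% of its change in bond order, and B5-C8 has made 45% of its change in bond order. The two forming and breaking bonds have made 55% of their change in bond order on average. As for the place of the saddle point on the path, the blind forecast that the transition state would be late does not hold: the saddle point is central.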